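Groups first, read off the drawing `N/[N:9]=[CH:6]\N.[H]/N=[CH:5]\[NH2:4]>>[H]/N=[CH:5]\[N:9](N)[CH:6](N)[NH2:4]`: an amino group sits on each end of the double bond in the left-hand molecule. A class here gathers steps in which the same bonds change; in this step two carbon-nitrogen bonds form, a carbon-nitrogen bond breaks and a carbon-nitrogen double bond becomes a single bond; its fellow members are steps that start from two molecules, from a public data set, recomputed here. Of a structure only the changing bonds, and which of them have an atom in common, decide on membership; 10 non-hydrogen atoms is the largest member's size. The left-hand molecule, `N/[N:9]=[CH:6]\N`, is an open chain of four non-hydrogen atoms: an amino nitrogen, N9, C6 and a second amino nitrogen, with the double bond between N9 and C6. C6 also bears one hydrogen, and N9 bears none. The partner, `[H]/N=[CH:5]\[NH2:4]`, has three non-hydrogen atoms: C5 carries one hydrogen, a double bond to an unlabelled imine nitrogen with a hydrogen of its own, and a single bond to the amino nitrogen N4. The reacting atoms are C6, N9, C5 and N4, two from each molecule. C6-N4 forms, and N4 has both of its hydrogens on it. N9-C5 forms as well, N4-C5 breaks, and C6-N9 drops to a single bond. At the saddle point the reacting atoms form a ring of four atoms. In `[H]/N=[CH:5]\[N:9](N)[CH:6](N)[NH2:4]`, C6 now bears N4 beside its own amino group and hydrogen, N9 has three non-hydrogen neighbours, namely C6, C5 and its amino nitrogen, and C5 bears N9 in the place of N4. The two barriers are taken from the separated molecules; one level serves throughout, B3LYP-D3(BJ)/def2-SVP, for geometries and harmonic frequencies too; free energies are for ideal gases at 1 atm each, 298.15 K; in this class two molecules meet at the saddle point. To the electronic barrier are added the changes in zero-point energy and thermal enthalpy and the entropy term, which is minus the temperature times the change in entropy. This step's barrier goes from 49.0 kcal/mol in electronic energy to 63.2 kcal/mol in free energy: by +14.2 kcal/mol. By itself the entropy term is +14.0 kcal/mol: two molecules that moved freely are one unit at the saddle point, and that motion is now vibration. 102 steps of the class are counted: their median correction is +13.9 kcal/mol, and four of five run from +12.0 kcal/mol to +15.1 kcal/mol; this step's correction lies inside that range. Adding 13.9 kcal/mol to the electronic barrier of each of these steps gave the one in free energy to within 1.9 kcal/mol in at least four cases in five: the margin to keep. Here: 62.9 kcal/mol by the sum, 63.2 kcal/mol by the calculation: 0.3 kcal/mol apart, inside the margin.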